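Question: how does `O=[N:2][CH2:3][CH2:7][OH:5]` split into `C=C` and `O=NO`, where along the path does the transition state lie, and how high is the barrier?

The reacting atoms N2, C3, C7 and O5 form a ring of four atoms at the transition state. With labels the reaction is written `O=[N:2][CH2:3][CH2:7][OH:5]>>[CH2:3]=[CH2:7].O=[N:2][OH:5]`. In the reactant `O=[N:2][CH2:3][CH2:7][OH:5]` the nitroso nitrogen N2 is bonded to the methylene carbon C3. C3 is bonded to the second methylene carbon C7, and C7 carries the hydroxyl oxygen O5. N2 and O5 are the two ends of this chain of four atoms and have no bond between them in the drawn reactant.

The products fix what has to happen. The bond O5-N2 forms, and it closes the ring of the reacting atoms. The bond C3-N2 breaks, and the bond C7-O5 breaks as well. The two carbons stay joined, and C7-C3 rises to a double bond in the alkene `[CH2:3]=[CH2:7]`. The hydroxyl group keeps its hydrogen and ends up on nitrogen in `O=[N:2][OH:5]`.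

Three things are open. How do the lengths of the three bonds stand against each other in the middle of the path? Where does the transition state lie? How high is the barrier?

Two conventions come before the numbers. For the bonds, by bond order is meant the Wiberg bond order in the IAO basis, by charge the IAO charge. For the energies, what follows is electronic energy at B3LYP-D3(BJ)/def2-SVP in the gas phase wherever nothing else is named, with each barrier counted from the minimum at the reactant end of the path.

The place to look at is the middle of the path, where all three distances around the ring can be set side by side. In the calculation, 50% into the stretch of the path in which the bonds change, the electronic energy at B3LYP-D3(BJ)/def2-SVP in the gas phase stands at 56.9 kcal/mol above the minimum at the reactant end of the path; O5-N2 is 1.96 Å long (bond order 0.45), C3-N2 is 2.11 Å long (0.44), C7-O5 is 1.95 Å long (0.46).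

For each of the three bonds the calculation also marks the point of its own change. C3-N2 is half changed at 46% of the stretch of the path in which the bonds change. C7-O5 is half changed at 48% of that stretch. O5-N2 is half changed at 59% of that stretch.

Where is the top of the path? As computed, the transition state lies at 55% of that stretch. On the character of this saddle point, judged by how far the bond changes have come, the transition state is central. As to the form of the profile, the path runs in one stage.

Beyond the top, what remains to be looked at is how the two carbons stand to N2 and O5, and how N2 and O5 stand to each other. On the product side, 74% into the stretch of the path in which the bonds change, the electronic energy at B3LYP-D3(BJ)/def2-SVP in the gas phase stands at 50.0 kcal/mol above the minimum at the reactant end of the path; O5-N2 is 1.76 Å long (bond order 0.68), C3-N2 is 2.31 Å long (0.14), C7-O5 is 2.28 Å long (0.07).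

The last question is the height of the barrier. The path's own top corresponds to a 57.7 kcal/mol barrier in electronic energy above the minimum at the reactant end of the path at B3LYP-D3(BJ)/def2-SVP in the gas phase. A single-point energy on the same geometries yields a 67.4 kcal/mol barrier in electronic energy above the minimum at the reactant end of the path at ωB97M-V/def2-TZVP//B3LYP-D3(BJ)/def2-SVP in the gas phase.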